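Bond to make in `C/[N:8]=[CH:4]/[N-:5][N+:6]#[C:3]c1cccc(F)c1>>C[n:8]1[cH:4][n:5][n:6][c:3]1-c1cccc(F)c1`: C3-N8. Bonds to break: none outright; the other changes as drawn are changes of bond order. The step drawn here, read from left to right, is a ring closure of an N-imidoyl nitrile imine to a 4H-1,2,4-triazole. The reactant is a net neutral open chain running N8, C4, N5, N6, C3. N8 carries the methyl group and is double-bonded to C4, which bears one hydrogen. C4 is singly bonded to N5, the atom with the formal negative charge. N5 is joined to N6, the atom with the formal positive charge, and N6 is triple-bonded to C3. C3 carries a phenyl ring with fluorine meta to the attachment point. In the product, the new C3-N8 bond closes a five-membered ring. N5-C4 rises to a double bond, C4-N8 drops to a single bond, and C3-N6 goes from triple to double. Both formal charges are gone. N8 now bears the methyl group and two ring bonds, and C3 bears the aryl ring and two ring bonds. In this class one molecule passes through the saddle point; level, geometries and harmonic frequencies: B3LYP-D3(BJ)/def2-SVP, gas phase; both barriers count from the reactant at its lowest located minimum. The energy that vibrations keep at absolute zero, the zero-point energy, differs between starting point and saddle point: that difference is added to the electronic barrier. A correction of -0.5 kcal/mol leads from this step's barrier of 5.9 kcal/mol in electronic energy to 5.4 kcal/mol with zero-point energy. The median of the corrections over 65 counted steps of this class is -0.5 kcal/mol; between -0.6 kcal/mol and -0.4 kcal/mol lie four of five; the step told here lies inside that range. The class's lesson for a further step: electronic barrier less 0.5 kcal/mol for the barrier with zero-point energy; a margin of 0.1 kcal/mol covered at least four in five counted steps. Applied here the rule yields 5.4 kcal/mol, the calculation 5.4 kcal/mol; that leaves 0.0 kcal/mol, which is inside the margin.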